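Reading this as a bench chemist, I start with what hangs on each reacting atom. The step as drawn is `C[BH-:5](C)[N+:1](c1cccc(F)c1)=[CH2:7]>>C[B:5](C)[N:1](c1cccc(F)c1)[CH3:7]`. On the left, B5 carries two methyl groups and one hydrogen, H5, and it has a formal minus charge. Its neighbour N1 has a formal plus charge and is bonded to B5, to an aryl ring with a fluorine meta to N1, and to the methylene end C7, which is joined to N1 by a double bond. C7 has two hydrogens on the left and three on the right, where it is a methyl group on N1. On the right, B5 has lost H5 and is left with its two methyl groups and N1, and neither B5 nor N1 has a formal charge. The aryl ring and the two methyl groups on B5 are drawn the same on both sides.

One bond forms and one breaks: H5-C7 forms, B5-H5 breaks. Besides those, C7-N1 drops to a single bond. B5 and C7 are both bonded to N1, so H5 moves between two neighbours of the same nitrogen.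

As drawn, from left to right, this step is a hydride shift from boron to carbon in the Lewis adduct of a borane and an imine. The step starts from the Lewis adduct of the borane and the imine, and the B-N bond stays; this calculation treats that adduct alone, in the gas phase.

For all the numbers that come next, energies are given in electronic energy at B3LYP-D3(BJ)/def2-SVP in the gas phase, unless something else is named, and a barrier is counted from the minimum at the reactant end of the path. Also, by bond order is meant the Wiberg bond order in the IAO basis.

What does it cost H5 to get from B5 over to C7? The calculation gives a 23.1 kcal/mol barrier in electronic energy above the minimum at the reactant end of the path at B3LYP-D3(BJ)/def2-SVP in the gas phase. Beside it stands a 23.9 kcal/mol barrier in electronic energy above the minimum at the reactant end of the path at ωB97M-V/def2-TZVP//B3LYP-D3(BJ)/def2-SVP in the gas phase. The path runs in one stage.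

Where on that path does the transition state lie? The transition state comes at 20% of the stretch of the path in which the bonds change. The atoms to look at are H5 and its two neighbours, B5 and C7: at 20% of the stretch of the path in which the bonds change the electronic energy at B3LYP-D3(BJ)/def2-SVP in the gas phase is 23.1 kcal/mol above the minimum at the reactant end of the path, with H5-C7 at 1.95 Å (bond order 0.10), B5-H5 at 1.26 Å (0.78).

How much of the bond change has happened at the transition state? The two forming and breaking bonds have made 13% of their change in bond order at the transition state, on average: by that measure (under 40% early, over 60% late) it is early; where it lies on the way, in per cent of the stretch, is another measure.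

Then look at H5 and C7 again: at 47% of the stretch of the path in which the bonds change the electronic energy at B3LYP-D3(BJ)/def2-SVP in the gas phase is 17.4 kcal/mol above the minimum at the reactant end of the path, with H5-C7 at 1.51 Å (bond order 0.37), B5-H5 at 1.36 Å (0.48).

The point at 47% of that stretch is not the path's end: its energy stands 56.7 kcal/mol above the minimum at the product end of the path. The step as a whole has a reaction energy of -39.3 kcal/mol in electronic energy between the minima at the two ends of the path at B3LYP-D3(BJ)/def2-SVP in the gas phase.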